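`C1CC1/[CH:5]=[S+:6]/[O-:2].CC(=O)[C:3]#[CH:9]`

How high is the barrier of this step, and which of its numbers should I quote?

The ring in which the bonds change has five atoms, C5, S6, O2, C3 and C9, and here they stand in the step as drawn: `C1CC1/[CH:5]=[S+:6]/[O-:2].CC(=O)[C:3]#[CH:9]>>CC(=O)[C:3]1=[CH:9][C@@H:5](C2CC2)[S:6][O:2]1`. Read each partner in turn. In `[O-:2]/[S+:6]=[CH:5]/C1CC1`, C5 is doubly bonded to S6 and bears the cyclopropyl group; S6 carries the positive charge and O2 the negative one. In `[CH:9]#[C:3]C(C)=O`, C3 and C9 share a triple bond, and C3 bears the acetyl group. Two new bonds form, C5-C9 and O2-C3. C5-S6 drops to a single bond. In the drawn product, C3 and C9 share a double bond. The step drawn here, read from left to right, is a 1,3-dipolar cycloaddition of a sulfine (a thiocarbonyl oxide) to an alkyne.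

One saddle point lies between these structures, and its height is what you are asking about. Which kind of energy belongs to the number you quote? From which starting point is it counted? Those two questions sort everything that comes now.

To start, the level is ωB97M-V/def2-TZVP//B3LYP-D3(BJ)/def2-SVP in the gas phase and the energies are given in electronic energy, unless something else is named; a barrier is counted from the separated molecules. On that footing the calculation gives a 17.5 kcal/mol barrier in electronic energy above the separated molecules at ωB97M-V/def2-TZVP//B3LYP-D3(BJ)/def2-SVP in the gas phase.

Now walk through the kinds of energy, one at a time. Next comes an 18.6 kcal/mol barrier in electronic energy with zero-point energy above the separated molecules at ωB97M-V/def2-TZVP//B3LYP-D3(BJ)/def2-SVP in the gas phase. The enthalpy of activation is the difference in enthalpy between the saddle point and the starting molecules. For this step the calculation reports an 18.1 kcal/mol barrier in enthalpy above the separated molecules at ωB97M-V/def2-TZVP//B3LYP-D3(BJ)/def2-SVP in the gas phase. Free energy comes in four versions: two treatments of the low modes, each at two standard states. Harmonic modes yield a 30.9 kcal/mol barrier in free energy (harmonic, 1 atm) above the separated molecules at ωB97M-V/def2-TZVP//B3LYP-D3(BJ)/def2-SVP in the gas phase and a 29.0 kcal/mol barrier in free energy (harmonic, 1 M) above the separated molecules at ωB97M-V/def2-TZVP//B3LYP-D3(BJ)/def2-SVP in the gas phase. The treatment after Grimme yields a 31.9 kcal/mol barrier in free energy (low modes after Grimme, 1 atm) above the separated molecules at ωB97M-V/def2-TZVP//B3LYP-D3(BJ)/def2-SVP in the gas phase and a 30.0 kcal/mol barrier in free energy (low modes after Grimme, 1 M) above the separated molecules at ωB97M-V/def2-TZVP//B3LYP-D3(BJ)/def2-SVP in the gas phase.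

Now the second question. Where else can the count start? The saddle point also has a 23.6 kcal/mol barrier in electronic energy above the complex of the two partners at ωB97M-V/def2-TZVP//B3LYP-D3(BJ)/def2-SVP in the gas phase. With the treatment after Grimme, the same complex yields a 25.2 kcal/mol barrier in free energy (low modes after Grimme, 1 M) above the complex of the two partners at ωB97M-V/def2-TZVP//B3LYP-D3(BJ)/def2-SVP in the gas phase.

How far apart do the two zeros lie? Counted from the complex of the two partners the barrier in electronic energy at B3LYP-D3(BJ)/def2-SVP in the gas phase is 9.6 kcal/mol higher than counted from the separated molecules. One caution: in a basis of this size each partner borrows the other's basis functions once the two are close, which lowers the complex and the transition state by a few kcal/mol against the separated molecules (basis-set superposition).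

Where does the step lead? It ends at `CC(=O)[C:3]1=[CH:9][C@@H:5](C2CC2)[S:6][O:2]1`, the ring with C5-C9 and O2-C3 in place. The step has a -49.1 kcal/mol reaction energy in electronic energy between the minima at the two ends of the path at ωB97M-V/def2-TZVP//B3LYP-D3(BJ)/def2-SVP in the gas phase. It also has a -58.3 kcal/mol reaction energy in electronic energy between the minima at the two ends of the path at B3LYP-D3(BJ)/def2-SVP in the gas phase.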